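The forecaster had the structures, the list of bonds that change, the level and the medium in front of it. It had no number from the calculation: no energy, no distance, no bond order. The step as drawn is `O=[C:3]([CH:2]=[N+:5]=[N-:6])[CH2:1]Cc1ccncc1>>[N:6]#[N:5].O=[C:3]=[CH:2][CH2:1]Cc1ccncc1`. The step drawn here, read from left to right, is a Wolff rearrangement. On the left, C3 is the carbonyl carbon. It is bonded to C2, which carries the two nitrogens N5 and N6, and to C1, a methylene carbon that leads through a second methylene to a pyridine ring. On the right, N5 and N6 stand alone as dinitrogen, C1 sits on C2, and C3 keeps only its oxygen and C2. One bond forms, C1-C2, and two break, C1-C3 and C2-N5. C3-C2 rises to a double bond, and N5-N6 goes from the double bond drawn on the left to the triple bond drawn on the right.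

The forecaster reasoned that conjugation of C2 with the carbonyl group should stabilise the diazo unit. The forecaster reasoned that C2-N5 would have to stretch well beyond its double-bond value before C2 could attract C1. The forecaster pictured the departing nitrogen as almost a free molecule at the transition state. The forecaster expected C1-C2 to have closed in toward the new single bond by that point. The forecaster assumed that the pyridine ring would be a spectator, too remote to speed or hinder the shift. The forecaster reasoned that the barrier should be that of breaking a stabilised carbon-nitrogen double bond with some help from the incoming C1. The forecaster concluded that a structure with C2-N5 stretched, C1-C2 still forming and C1-C3 largely intact should count as central overall.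

Energies are the place to begin. Barriers are counted from the minimum at the reactant end of the path; unless something else is named they are given in free energy (low modes after Grimme, 1 M), in the gas phase, at ωB97M-V/def2-TZVP//B3LYP-D3(BJ)/def2-SVP. The calculation gives a barrier of 31.2 kcal/mol in free energy (low modes after Grimme, 1 M) above the minimum at the reactant end of the path at ωB97M-V/def2-TZVP//B3LYP-D3(BJ)/def2-SVP in the gas phase. The blind forecast of 27.0 kcal/mol for the barrier in free energy (low modes after Grimme, 1 M) above the minimum at the reactant end of the path at ωB97M-V/def2-TZVP//B3LYP-D3(BJ)/def2-SVP in the gas phase lies 4.2 kcal/mol under the calculated value. Across the whole step it has a reaction energy in free energy (low modes after Grimme, 1 M) between the minima at the two ends of the path at ωB97M-V/def2-TZVP//B3LYP-D3(BJ)/def2-SVP in the gas phase that comes to -36.9 kcal/mol.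

Now the geometry, and the bond to the leaving nitrogen. The optimised structures have a C2-N5 distance of 1.31 Å at the reactant end of the path and a C2-N5 distance of 2.14 Å at the transition state. The forecast of 1.95 Å for C2-N5 is 0.19 Å shorter than the calculated value. The new bond comes next. For C1-C2 the computed path has a C1-C2 distance of 1.51 Å at the product end of the path and a C1-C2 distance of 2.22 Å at the transition state. The forecast of 2.00 Å for C1-C2 is 0.22 Å shorter than the calculated value. The migrating carbon is also tied to the carbonyl carbon by a bond that breaks. Here the calculation has a C1-C3 distance of 1.53 Å at the reactant end of the path and a C1-C3 distance of 1.60 Å at the transition state. C1-C3 at the transition state, 1.60 Å, is shorter than C1-C2, 2.22 Å.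

Distances alone leave open how far each bond has changed, and a second measure is needed. Charges are IAO charges and bond orders are Wiberg bond orders in the IAO basis, at B3LYP-D3(BJ)/def2-SVP. The three bonds that form or break show a C2-N5 bond order of 0.23 at the transition state, a C1-C2 bond order of 0.19 and a C1-C3 bond order of 0.78. The two bonds that gain order show a C3-C2 bond order of 1.42 and an N5-N6 bond order of 2.92. The nitrogen bonded to C2 carries 0.26 e on N5 at the reactant end of the path and then 0.03 e on N5 at the transition state. C2 itself carries -0.29 e on C2 at the reactant end of the path and then -0.22 e on C2 at the transition state.

The path runs in one stage. Along the path C1-C2 lags behind C2-N5, and along the path C2-N5 changes before C1-C3. C2-N5 has made 83% of its change in bond order at the transition state. C1-C2 has made 18% of its change in bond order, and C1-C3 has made 20% of its change in bond order. On average the three forming and breaking bonds stand at 40% of their change in bond order. The three bonds show a synchronicity of 0.47 at the transition state. On the overall look of the structure: the blind forecast that the transition state would be central holds: the transition state is central.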